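The case concerns one alkyne, `C#COC`, and two nitrones, `C=[N+]([O-])CC` and `C=[N+]([O-])CC(=O)OC`. The labelled reaction of the ethyl member is `CC[N+:4](=[CH2:3])[O-:8].CO[C:9]#[CH:2]>>CC[N:4]1[CH2:3][CH:2]=[C:9](OC)[O:8]1`, and the (methoxycarbonyl)methyl member differs from it at one position only. As drawn, C3 is a methylene end bearing two hydrogens, and O8 carries the formal negative charge. On the alkyne, C9 bears the methoxy group and C2 bears a hydrogen. C3-C2 forms and O8-C9 forms, and a ring closes through N4. The product ring holds five atoms: N4, C3, C2, C9 and O8.

The one change lies on N4, which carries ethyl in one member and (methoxycarbonyl)methyl in the other. N4 is joined to both C3 and O8, and the varied group stands one atom away from each of them. In the (methoxycarbonyl)methyl member, a methylene lies between N4 and the ester group.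

The forecaster reasoned that the filled orbital of the alkyne would interact with the empty orbital of the nitrone. An ester pulling electron density out of the nitrone should lower that empty orbital and strengthen the interaction. The forecaster thought that the saturated carbon next to N4 would weaken this effect. It expected the (methoxycarbonyl)methyl member to have the lower barrier, and it guessed a size for the gap.

The level is ωB97M-V/def2-TZVP//B3LYP-D3(BJ)/def2-SVP in the gas phase and the energies are given in electronic energy, unless something else is named; a barrier is counted from the separated molecules. The blind forecast that the (methoxycarbonyl)methyl member would have the lower barrier holds: the barrier in electronic energy above the separated molecules at ωB97M-V/def2-TZVP//B3LYP-D3(BJ)/def2-SVP in the gas phase for the ethyl member, 11.4 kcal/mol, is higher than that for the (methoxycarbonyl)methyl member, 8.7 kcal/mol. Between the two members, the barrier in electronic energy above the separated molecules at ωB97M-V/def2-TZVP//B3LYP-D3(BJ)/def2-SVP in the gas phase of the (methoxycarbonyl)methyl member lies 2.7 kcal/mol below that of the ethyl member. For the size of the gap, the blind forecast of 1.5 kcal/mol for the gap by which the (methoxycarbonyl)methyl member would lie below the other, both barriers taken in electronic energy above the separated molecules at ωB97M-V/def2-TZVP//B3LYP-D3(BJ)/def2-SVP in the gas phase, came out 1.2 kcal/mol too small, which counts as a hit.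

Each transition state holds a ring of five reacting atoms, and the two forming bonds can be taken in turn, beginning at the methylene end. At the carbon end of the nitrone, C3-C2 at the transition state of the (methoxycarbonyl)methyl member, 2.21 Å, is longer than that bond at the transition state of the ethyl member, 2.17 Å. At the oxygen end, O8-C9 at the transition state of the (methoxycarbonyl)methyl member, 2.29 Å, is longer than that bond at the transition state of the ethyl member, 2.25 Å. Bond orders are Wiberg bond orders in the IAO basis, at B3LYP-D3(BJ)/def2-SVP. For the progress of the two forming bonds, the two members are about the same in the share of its change in bond order that C3-C2 has made and the share of its change in bond order that O8-C9 has made, all at the transition state. On the position along the path, the transition state is early in both members. Where the step ends, the reaction energy in electronic energy between the separate, relaxed molecules of the two sides at ωB97M-V/def2-TZVP//B3LYP-D3(BJ)/def2-SVP in the gas phase for the ethyl member, -61.3 kcal/mol, is higher than that for the (methoxycarbonyl)methyl member, -64.0 kcal/mol. The energies from the geometry optimisations supply one further comparison: the barrier in electronic energy above the separated molecules at B3LYP-D3(BJ)/def2-SVP in the gas phase for the ethyl member, 5.9 kcal/mol, is higher than that for the (methoxycarbonyl)methyl member, 2.5 kcal/mol.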